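Drawn with its reacting atoms labelled, the step is `Clc1ccccc1[C:10]1=[CH:8][CH2:4][CH:11]=[CH:6][CH2:7]1>>Clc1ccccc1-[c:10]1[cH:8][cH:4][cH:11][cH:6][cH:7]1.[H][H]`. The step drawn here, read from left to right, is a loss of dihydrogen from a cyclohexa-1,4-diene to an arene.

The reactant is a six-membered carbocycle with a single substituent, a chlorophenyl group on C10. The chlorine stands on the phenyl carbon next to the one bonded to C10, and no atom of that phenyl ring carries a label. C10 is one end of the C8-C10 double bond, and C8 at its other end bears one hydrogen. The second double bond of the ring, C6-C11, has one hydrogen on each of its carbons and carries no substituent. Between the two double bonds stand the two methylene carbons, C4 and C7, opposite each other in the ring. C4 lies between C8 and C11 and bears H4 and a second hydrogen; C7 lies between C10 and C6 and bears H7 and a second hydrogen. C7 is thus directly bonded to the substituted carbon C10, while C8 separates C4 from C10.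

The second product is dihydrogen, so two bonds break, C4-H4 and C7-H7, and one forms, H4-H7, joining one hydrogen from each methylene carbon. Within the ring, the four bonds drawn single, C4-C8, C4-C11, C10-C7 and C7-C6, gain double-bond character, and the two drawn double, C8-C10 and C6-C11, lose double-bond character. New in the organic product is the arene ring built from these six carbons: C4 and C7 each bear one hydrogen, and C10 bears the chlorophenyl group.

Counted from the reactant at its lowest located minimum: electronic energies, gas phase, geometries from B3LYP-D3(BJ)/def2-SVP throughout. -0.4 kcal/mol: by so much this step's barrier moves from M06-2X/def2-TZVP, 50.9 kcal/mol, to ωB97M-V/def2-TZVP, 50.5 kcal/mol. Of its class 73 steps are computed alike: for them that move has a median of -0.7 kcal/mol, and eight of ten lie between -0.9 kcal/mol and -0.4 kcal/mol: this step lies at the upper edge of that span. A next step of this class computed alike: its barrier at M06-2X/def2-TZVP plus the class's median, give or take 0.3 kcal/mol, is what to expect at ωB97M-V/def2-TZVP: it held in eight of ten or more of these steps. Held against this step: the sum, 50.2 kcal/mol, lies 0.3 kcal/mol from the barrier at ωB97M-V/def2-TZVP, 50.5 kcal/mol: inside the allowance.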